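`O=[S:7](C(F)F)C(F)F.Fc1c(F)c(F)c([C:2](=[O:4])[O:9][OH:8])c(F)c1F`

Student: In this step from a sulfoxide and a peracid, which bonds change, in what order, and how high is the barrier?

Tutor: Begin with what sits on the reacting atoms. S7 of the sulfoxide carries one oxygen and two difluoromethyl groups. In the peracid, C2 stands on a benzene ring that bears five fluorine atoms; C2 also carries O4 by a double bond and O9 by a single bond. O9 is joined to O8, and O8 carries H8. Here is the step as drawn, with those labels: `O=[S:7](C(F)F)C(F)F.Fc1c(F)c(F)c([C:2](=[O:4])[O:9][OH:8])c(F)c1F>>O=[S:7](C(F)F)(C(F)F)=[O:8].Fc1c(F)c(F)c([C:2]([OH:4])=[O:9])c(F)c1F`

As drawn, from left to right, this step is an oxidation of a sulfoxide to a sulfone by a peracid.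

The barrier is computed for the neutral sulfoxide and the neutral peracid in the gas phase, so it gives no rate, and this step alone does not show how a sulfoxide compares with its sulfide.

Now read the two sides of the drawing against each other. Two bonds form, S7-O8 and H8-O4, and two break, O8-H8 and O8-O9. So O8 passes to S7, and H8 passes to O4. On the acid that remains, C2-O4 drops to a single bond and O9-C2 rises to a double bond.

We need two conventions for the walk along the path. Energies are given in electronic energy at B3LYP-D3(BJ)/def2-SVP in the gas phase and a barrier is counted from the complex of the two partners, unless something else is named. By bond order is meant the Wiberg bond order in the IAO basis.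

Keep your eye on S7-O8, H8-O4, O8-H8 and O8-O9, the four bonds to watch. 25% into the stretch of the path in which the bonds change, the electronic energy at B3LYP-D3(BJ)/def2-SVP in the gas phase stands at 16.2 kcal/mol above the complex of the two partners; S7-O8 is 2.25 Å long (bond order 0.15), H8-O4 is 1.67 Å long (0.12), O8-H8 is 1.00 Å long (0.72), O8-O9 is 1.56 Å long (0.81).

Where does the transition state lie? 50% of the stretch of the path in which the bonds change lies before the transition state.

How high is the barrier at that saddle point? The calculation gives a barrier that comes to 21.3 kcal/mol above the complex of the two partners, in electronic energy at B3LYP-D3(BJ)/def2-SVP in the gas phase. Right beside it stands a barrier that comes to 30.8 kcal/mol above the complex of the two partners, in electronic energy at ωB97M-V/def2-TZVP//B3LYP-D3(BJ)/def2-SVP in the gas phase.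

How far have the bonds come by then? Judged by how far the bond changes have come at the transition state, 29% on average (under 40% early, over 60% late), the transition state is early; the per cent of the stretch says where it lies on the way, which is another measure.

And how does O8-O9 stand against the other bonds at that saddle point? O8-O9 is further along than S7-O8 at the transition state, and O8-O9 is further along than H8-O4 at the transition state. For the two bonds at H8, H8-O4 and O8-H8 are about equally far along at the transition state.

Do the bonds change together or one after the other? Along the path O8-O9 changes before H8-O4, and along the path O8-O9 changes before O8-H8. At H8, along the path H8-O4 and O8-H8 change together. Seen whole, along the path the bonds change in one stage.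

Turn now to S7, O8 and H8 once more. 99% into the stretch of the path in which the bonds change, the electronic energy at B3LYP-D3(BJ)/def2-SVP in the gas phase stands at 18.3 kcal/mol below the complex of the two partners; S7-O8 is 1.60 Å long (bond order 1.03), H8-O4 is 1.00 Å long (0.70), O8-H8 is 1.61 Å long (0.15), O8-O9 is 2.26 Å long (0.03).

From the point at 99% of that stretch the energy has 36.1 kcal/mol yet to fall to the minimum at the product end of the path. The calculation arrives at a -54.4 kcal/mol reaction energy between the minima at the two ends of the path, in electronic energy at B3LYP-D3(BJ)/def2-SVP in the gas phase. Oxidised sulfur needs a larger basis than def2-SVP. With the geometries unchanged, a better level, ωB97M-V/def2-TZVP, gives this step a reaction energy of -68.7 kcal/mol.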